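The question is how high the barrier of this step stands at each of several levels of theory, and what separates each level from the one that supplied the geometries.

In `[N-:7]=[N+:3]=[O:9].CCC[C:6](C)=[CH2:5]>>CCC[C@:6]1(C)[N:7]=[N:3][O:9][CH2:5]1`, two bonds have to be made, O9-C5 and N7-C6, and neither side of the drawing shows a bond broken outright. C5-C6 drops to a single bond, and O9-N3 drops to a single bond. N7-N3 is drawn double on both sides. C6 carries a methyl group and a propyl group, C5 is the methylene end, and the product holds a five-membered ring of C6, N7, N3, O9 and C5. The step drawn here, read from left to right, is a 1,3-dipolar cycloaddition of nitrous oxide to an alkene.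

At the saddle point the reacting atoms form a ring of five atoms. That saddle point and the minima on both sides were optimised at B3LYP-D3(BJ)/def2-SVP, and each other level is a single point on those geometries. How high is the barrier on the geometry's own level, and what do the other levels give for this one saddle point? Here the level is B3LYP-D3(BJ)/def2-SVP in the gas phase, energies are told in electronic energy and a barrier is measured from the separated molecules, save where something else is named.

The starting value for the step is a barrier of 24.8 kcal/mol at B3LYP-D3(BJ)/def2-SVP in the gas phase, in electronic energy, above the separated molecules. In the same basis set stands a barrier of 25.3 kcal/mol at PBE0-D3(BJ)/def2-SVP//B3LYP-D3(BJ)/def2-SVP in the gas phase, in electronic energy, above the separated molecules. The next two levels share a basis set of their own. One of them yields a barrier of 29.2 kcal/mol at M06-2X/6-311+G(d,p)//B3LYP-D3(BJ)/def2-SVP in the gas phase, in electronic energy, above the separated molecules. The other yields a barrier of 29.5 kcal/mol at ωB97X-D/6-311+G(d,p)//B3LYP-D3(BJ)/def2-SVP in the gas phase, in electronic energy, above the separated molecules. The series closes with a barrier of 32.8 kcal/mol at ωB97X-D/def2-TZVP//B3LYP-D3(BJ)/def2-SVP in the gas phase, in electronic energy, above the separated molecules.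

What lies between the two ends of the step? The calculation starts here from a reaction energy of -8.2 kcal/mol at B3LYP-D3(BJ)/def2-SVP in the gas phase, in electronic energy, between the separate, relaxed molecules of the two sides. Beside it stands a reaction energy of -13.0 kcal/mol at PBE0-D3(BJ)/def2-SVP//B3LYP-D3(BJ)/def2-SVP in the gas phase, in electronic energy, between the separate, relaxed molecules of the two sides. The pair with the shared basis set offers a reaction energy of -14.6 kcal/mol at M06-2X/6-311+G(d,p)//B3LYP-D3(BJ)/def2-SVP in the gas phase, in electronic energy, between the separate, relaxed molecules of the two sides. Its second member offers a reaction energy of -11.5 kcal/mol at ωB97X-D/6-311+G(d,p)//B3LYP-D3(BJ)/def2-SVP in the gas phase, in electronic energy, between the separate, relaxed molecules of the two sides. The remaining level ends the series with a reaction energy of -8.4 kcal/mol at ωB97X-D/def2-TZVP//B3LYP-D3(BJ)/def2-SVP in the gas phase, in electronic energy, between the separate, relaxed molecules of the two sides.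

What separates each level from the geometry's own, taken in the same order? For the level on the same basis set, in electronic energy in the gas phase, the change from B3LYP-D3(BJ)/def2-SVP to PBE0-D3(BJ)/def2-SVP//B3LYP-D3(BJ)/def2-SVP moves the barrier, counted from the separated molecules, by 0.5 kcal/mol: the two values count as about the same. For the next level in the series, in electronic energy in the gas phase, the change from B3LYP-D3(BJ)/def2-SVP to M06-2X/6-311+G(d,p)//B3LYP-D3(BJ)/def2-SVP raises the barrier, counted from the separated molecules, by 4.4 kcal/mol. Its partner in the shared basis set comes next: in electronic energy in the gas phase, the change from B3LYP-D3(BJ)/def2-SVP to ωB97X-D/6-311+G(d,p)//B3LYP-D3(BJ)/def2-SVP raises the barrier, counted from the separated molecules, by 4.7 kcal/mol. For the closing level of the series, in electronic energy in the gas phase, the change from B3LYP-D3(BJ)/def2-SVP to ωB97X-D/def2-TZVP//B3LYP-D3(BJ)/def2-SVP raises the barrier, counted from the separated molecules, by 8.0 kcal/mol.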